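Here is the step on our board: `[CoH:1]<-1(<-[C-:3]#[O+])(<-[C-]#[O+])(<-[CH:4](=[CH2:5]1)CNC(=O)[C@H]1NC(=O)CC1)<-[P:2](C)(C)c1ccccc1>>[Co:1]([CH2:5][CH2:4]CNC(=O)[C@@H]1CCC(=O)N1)(<-[P:2](c1ccccc1)(C)C)(<-[C-]#[O+])<-[C-:3]#[O+]`. We walk in from the far end, the lactam ring, whose carbon bonded to the ring nitrogen carries an amide. The amide nitrogen leads through a methylene to C4, and C4 carries a double bond to the terminal carbon C5, a pair held side-on by the metal. At the start Co1 carries dimethylphenylphosphine and two carbon monoxide ligands. H1 is bonded directly to Co1, as a hydride. At the start P2 stands opposite H1 on Co1, and at the start the alkene is already lined up with the bond from Co1 to H1. The step is an insertion of an alkene into a cobalt-hydrogen bond that gives the linear alkyl. We track H1, C4 and Co1 through the step, with C5 along for the ride. Both geometries and energies rest on OrbMol v2, which is a neural network potential; OrbMol v2 imitates ωB97M-V/def2-TZVPD; a small network taught at that level on like steps corrected energies and geometries alike. The complex was taken as a singlet throughout, and one arrangement of the ligands was computed.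

The forecaster had the drawing, the kind of step, the method and a note on the starting form, and no number. The forecaster read the metal as a saturated, low-valent centre, with H1 and the phosphine on the axis and the alkene and carbon monoxides around the waist, and saw little reorganisation needed beyond tilting H1 towards C4. It reasoned that hydrogen moves easily, its spherical orbital bonding both ways at once, and took the barrier to be low. The phosphine, a stronger donor than carbon monoxide, was thought to enrich the hydride and hold the alkene tighter through back-donation, adding a little to the barrier, while the carbon monoxides kept the metal electrophilic enough to accept the alkyl. Placing H1 on C4 left C5 on cobalt as an unhindered primary alkyl, a small gain at the metal set against some crowding from the amide chain at the transition state. The product looked unsaturated, so the forecaster weighed the new carbon-hydrogen bond and the stronger cobalt-carbon sigma bond against the lost hydride and alkene hold, counted on an agostic contact or a weak approach by the amide oxygen to return some stabilisation, and called the step mildly downhill. It pictured an agostic saddle point, with the cobalt-hydrogen bond stretched only slightly and C4-H1 still long.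

Now we set the calculation beside that reasoning. Counting starts at the first minimum, with gas-phase electronic energy. On the board we write a barrier of 1.8 kcal/mol and a barrier of 2.9 kcal/mol for the way back. A single starting conformer lies behind the barrier. For the barrier the guess stood at 9.0 kcal/mol, 7.2 kcal/mol too high. The second minimum sits 1.1 kcal/mol below the first, and the guess for end minus start, -7.0 kcal/mol, came out 5.9 kcal/mol too low. In one direction, forward or back, the barrier lies near the error of the method, and electronic energies contain no zero-point energy, and a hydrogen moves in this step.

We turn to the lengths around Co1. C4-H1 forms while Co1-H1 and Co1-C4 turn into an agostic contact. At the transition state C4-H1 is 1.65 Å, at the end 1.22 Å, and for C4-H1 in the transition structure the forecast was 1.70 Å, 0.05 Å too long. At the start Co1-H1 is 1.48 Å, at the saddle point 1.49 Å, at the end 1.63 Å, and the forecast of 1.53 Å for Co1-H1 in the transition state proved 0.04 Å too long. Co1-C4 passes from 2.19 Å through 2.13 Å in the transition state to 2.14 Å. Co1-C5 passes from 2.07 Å at the saddle point to 1.97 Å at the end, and at the start C4-C5 is 1.37 Å, at the transition state 1.40 Å, at the end 1.47 Å. At the saddle point Co1-P2 measures 2.16 Å; it is 2.19 Å at the start and 2.13 Å at the end, and at the saddle point Co1-C3 measures 1.78 Å; it is 1.77 Å at the start and 1.82 Å at the end. Though it is not drawn, at the end H1 and C4 are still held by Co1, an agostic contact. Which carbon ends on cobalt was set by the drawing and not found by the calculation.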